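`CC(=O)[CH:1]=[N+:7]=[N-:6].C[C:8]#[C:5]C1CCCC1`

We draw the ring of five atoms in which the bonds change: C1, N7, N6, C8 and C5. Beside it we write the cyclopentyl member as a whole reaction, `CC(=O)[CH:1]=[N+:7]=[N-:6].C[C:8]#[C:5]C1CCCC1>>CC(=O)[C@H:1]1[N:7]=[N:6][C:8](C)=[C:5]1C1CCCC1`. The three atoms C1, N7 and N6 come from `CC(=O)[CH:1]=[N+:7]=[N-:6]`, and C8 and C5 are the two carbons of the triple bond in `C[C:8]#[C:5]C1CCCC1`. Two new bonds close the ring, C1-C5 and N6-C8. In the drawing of the product, C1-N7 drops to a single bond and C5-C8 drops to a double bond.

All five members share this ring, the same molecule carrying C1, N7 and N6, and the methyl group on C8. What differs is the group on C5, attached directly to a reacting atom. Reading the drawings, we can sort the members into three groups by the carbon that joins this group to C5. In the cyclopentyl member and in the isopropyl member, `CC#CC(C)C`, that carbon bears two further carbons and one hydrogen. In the benzyl member, `CC#CCc1ccccc1`, and in the (methoxycarbonyl)methyl member, `CC#CCC(=O)OC`, it is a methylene carbon, with the phenyl ring or the ester group attached to it. In the tert-butyl member, `CC#CC(C)(C)C`, that carbon bears three methyl groups.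

We have two questions open. How high is the barrier to closing this ring in each member, and which other quantity changes along with it?

Now we need energies. The setting, unless another is named: electronic energy, ωB97M-V/def2-TZVP//B3LYP-D3(BJ)/def2-SVP, the gas phase, with a barrier measured from the complex of the two partners. We set the cyclopentyl member beside the benzyl member: the barrier in electronic energy above the complex of the two partners at ωB97M-V/def2-TZVP//B3LYP-D3(BJ)/def2-SVP in the gas phase for the benzyl member, 26.7 kcal/mol, is higher than that for the cyclopentyl member, 25.4 kcal/mol. The isopropyl member goes beside the tert-butyl member: the barrier in electronic energy above the complex of the two partners at ωB97M-V/def2-TZVP//B3LYP-D3(BJ)/def2-SVP in the gas phase for the isopropyl member, 25.5 kcal/mol, and that for the tert-butyl member, 26.3 kcal/mol, are about the same. The remaining drawing on our board, with its ester group, carries a 25.6 kcal/mol barrier in electronic energy above the complex of the two partners at ωB97M-V/def2-TZVP//B3LYP-D3(BJ)/def2-SVP in the gas phase for the (methoxycarbonyl)methyl member. Across all five drawings we note a range of 1.3 kcal/mol between the lowest and the highest value of the barrier in electronic energy above the complex of the two partners at ωB97M-V/def2-TZVP//B3LYP-D3(BJ)/def2-SVP in the gas phase in the series.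

Does the reaction energy change from member to member along with the barrier? In rising order of the reaction energy in electronic energy between the minima at the two ends of the path at ωB97M-V/def2-TZVP//B3LYP-D3(BJ)/def2-SVP in the gas phase: the (methoxycarbonyl)methyl member, -44.5 kcal/mol; the benzyl member, -42.7 kcal/mol, and the isopropyl member, -42.5 kcal/mol, and the cyclopentyl member, -42.3 kcal/mol, and the tert-butyl member, -41.7 kcal/mol, about the same.

We turn to the bonds themselves, and we agree on the measure. The bond orders are of Wiberg's kind, in the IAO basis, at B3LYP-D3(BJ)/def2-SVP. How far have C1-C5 and N6-C8 come at the transition state of the isopropyl member? C1-C5 has made 29% of its change in bond order at the transition state of the isopropyl member, and N6-C8 has made 27% of its change in bond order. For this member, at the transition state of the isopropyl member, C1-C5 and N6-C8 are about equally far along. The tert-butyl member is the next drawing we check: the two forming bonds have made 28% of their change in bond order on average at the transition state of the tert-butyl member. Looking along the board, the transition state is early in all five members.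

How evenly do the two new bonds grow in each member? The optimised structures carry a synchronicity of 0.96 at the transition state of the (methoxycarbonyl)methyl member, a synchronicity of 0.97 at the transition state of the cyclopentyl member and a synchronicity of 0.97 at the transition state of the isopropyl member. Beside these stand a synchronicity of 0.97 at the transition state of the benzyl member and a synchronicity of 0.98 at the transition state of the tert-butyl member.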